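Let us put the step on the board: `c1(Cn2c3c(cc(cc3)OC[C:5]#[CH:6])c(-c3ccc(C(C)C)cc3)nc2=O)ccc(C(C)C)cc1.C1CCC(CC1)[N:2]=[N+:9]=[N-:7]>>c1cc(Cn2c(nc(c3cc(ccc23)OC[c:5]2[n:7][n:9][n:2]([cH:6]2)C2CCCCC2)-c2ccc(C(C)C)cc2)=O)ccc1C(C)C`. Now we look at what sits on each reacting atom. C6 is the terminal alkyne carbon, and it carries one hydrogen. C5 carries a methylene group, and that methylene is tied through an oxygen to the fused ring system of the substrate. On the other partner, N2 carries the cyclohexyl ring, N9 is the central nitrogen and N7 is the terminal nitrogen, with no group on it.

Two new bonds form, C6-N2 and C5-N7. In the product, C5, C6, N2, N9 and N7 make up one ring, with the hydrogen on C6, the methylene on C5 and the cyclohexyl ring on N2. The drawing shows a cycloaddition of an azide to a terminal alkyne that gives the 1,4-triazole.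

That leaves us several open questions. How long are the two new bonds at the saddle point, and does one of them stand shorter than the other? What has become of the triple bond C6-C5 and of the drawn double bonds N2-N9 and N9-N7? Which partner gives electrons to the other? How large is the barrier, and where does the step finish? Behind energies and structures stands OrbMol v2 (a neural network potential). The potential mimics ωB97M-V/def2-TZVPD. Geometries and energies both include a correction from a small network trained on similar steps at the potential's target DFT level.

We begin with the distances. The saddle point has C6-N2 of length 2.14 Å and C5-N7 at 2.13 Å. For comparison, the computation gives C6-N2 measuring 1.35 Å at the product end of the path and C5-N7 at 1.35 Å in the path's last minimum.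

Lengths alone leave the bonding open, and we turn to bond orders. For what comes next, charges and Wiberg bond orders were computed with GFN2-xTB. Back at the transition state, the computed structure has C6-N2 with a bond order of 0.25 in the transition state and C5-N7 with a bond order of 0.27. The triple bond and the two drawn double bonds appear there as C6-C5 with a bond order of 2.58, N2-N9 with a bond order of 1.49 and N9-N7 with a bond order of 2.05.

Now the question of electrons between the partners. The substrate has given up electron density at the transition state, and the cyclohexyl azide has taken up electron density at the transition state.

That brings us to the energies. Here, barriers are counted from the complex of the two partners, as gas-phase electronic energy. How high is the step? In the calculation we find a 21.0 kcal/mol barrier. And on the far side of that barrier we write down an energy of reaction of -74.6 kcal/mol from the first minimum to the last. The barrier is counted from a single arrangement and conformer of the partners, and a lower one is not ruled out.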